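`CC(C)[N+:7]([B-:5](Cl)(Cl)[CH2:6][CH:4]=[CH2:8])=[CH2:3]`

C8-C3 has to be made and C6-B5 has to be broken in `CC(C)[N+:7]([B-:5](Cl)(Cl)[CH2:6][CH:4]=[CH2:8])=[CH2:3]>>CC(C)[N:7]([B:5](Cl)Cl)[CH2:3][CH2:8][CH:4]=[CH2:6]`. As drawn, from left to right, this step is a transfer of the allyl group from boron to the imine carbon within the adduct of an allylborane with an imine, over a ring of six, giving an aminoborane. Notes to self on the reactant: it is one neutral molecule with two formal charges, negative on B5 and positive on N7. B5 has four neighbours: two chlorines, N7 and C6. C6 is one methylene end of the allyl group, C4 is its middle carbon with one hydrogen, and C8 is the other methylene end, double-bonded to C4. N7 has three neighbours: B5, the isopropyl group and C3, joined to N7 by a double bond. C3 carries two hydrogens and no other group. On the product side, N7-C3 drops to a single bond, C8-C4 drops to a single bond, and C4-C6 rises to a double bond. C3 and C8 are now two linked methylene carbons, with C3 on N7 and C8 on C4, and C6 is the methylene end of the alkene. B5 has three neighbours, two chlorines and N7, and neither B5 nor N7 has a formal charge. No structure was relaxed in a solvent model: each such model acts on the gas-phase geometries as they are; each barrier stands above the reactant at its lowest located minimum; the barriers told here are electronic energies, all at B3LYP-D3(BJ)/def2-SVP. For this step the calculation gives a barrier of 8.5 kcal/mol in the gas phase and of 10.2 kcal/mol in a conductor-like polarizable continuum model of acetonitrile; the shift with the change of medium is +1.7 kcal/mol. With 81 steps of this class counted, the shift of the barrier has +2.1 kcal/mol as its median and +0.9 kcal/mol to +3.2 kcal/mol as the span of eight in ten; this step belongs to those counted and lies within that span. Turning to a further step of this class, add 2.1 kcal/mol to the value in the gas phase, and the result estimates that step's barrier in the conductor-like model of acetonitrile; that estimate has a margin of 1.2 kcal/mol (so far does the span reach from its median); the margin is as wide as the shift scatters in the class and says nothing of a model's accuracy; more than half of the median shift is margin here (1.2 kcal/mol of 2.1 kcal/mol): the direction carries to a further step, the size much less so. Taking this step as the case, 8.5 kcal/mol plus 2.1 kcal/mol is 10.6 kcal/mol, while the conductor-like model of acetonitrile gives 10.2 kcal/mol, and that leaves 0.4 kcal/mol, inside the margin; had nothing been added, 1.7 kcal/mol would lie between the two.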